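Look at the molecule on the board, `CC(=O)/[C:10]([CH:4]=[CH2:2])=[CH:8]/[CH:1]=[CH:6]\[CH3:7]`. What sits on C10? You find two groups there, an acetyl group and a vinyl group made of C4 and C2. A conjugated chain runs out from C10: C10 is double-bonded to C8, C8 is joined to C1, C1 is double-bonded to C6, and C6 carries the methyl carbon C7. On that methyl group sits H7, the hydrogen that moves. One landing site stands right beside the acetyl group, at C10, and another stands at the end of the vinyl group, at C2.

Where can H7 go? Both paths break H7-C7. The one-five hydrogen shift to Z-alkene path forms H7-C10, and you can write it like this: `C=C/[C:10](C(C)=O)=[CH:8]\[CH:1]=[CH:6]/[CH3:7]>>C=C[C@@H:10](C(C)=O)/[CH:8]=[CH:1]\[CH:6]=[CH2:7]`. C10 then bears a hydrogen, the acetyl group, the vinyl group and the chain, in `[CH2:7]=[CH:6]/[CH:1]=[CH:8]\[C@@H:10](C=C)C(C)=O`. The one-seven hydrogen shift to EZ-alkenes path forms H7-C2: `CC(=O)/[C:10]([CH:4]=[CH2:2])=[CH:8]/[CH:1]=[CH:6]\[CH3:7]>>CC(=O)[C:10](=[CH:4]/[CH3:2])/[CH:8]=[CH:1]\[CH:6]=[CH2:7]`. There C10 stays double-bonded, now to C4, in `[CH2:7]=[CH:6]/[CH:1]=[CH:8]\[C:10](=[CH:4]/[CH3:2])C(C)=O`. Along the chain both paths do the same thing. C7-C6 rises to a double bond, C6-C1 drops to a single bond, C1-C8 rises to a double bond and C8-C10 drops to a single bond. On the one-seven path C10-C4 also rises to a double bond and C4-C2 drops to a single bond.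

What would you predict from these drawings alone? Listen to a forecaster who saw only the structures. The forecaster reasoned that the one-five shift would need a compact cyclic arrangement with sharply pinched partial bonds. The forecaster thought that the acetyl group would lose its conjugation with the chain as C10 became saturated, and that part of this loss would already be felt at the transition state. The forecaster pictured the one-seven shift as a helical arrangement that a flexible open chain would reach easily. It reasoned that C10 would keep a double bond on that path, and that the acetyl group would stay conjugated throughout. The forecaster expected that the product of this path would be more stable than the reactant, and that the transition state would inherit part of that stabilization. The forecaster judged that the one-seven shift would have the lower barrier, and it guessed a figure for the gap.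

Energies are given in electronic energy at ωB97M-V/def2-TZVP//B3LYP-D3(BJ)/def2-SVP in the gas phase and a barrier is counted from the reactant at its lowest located minimum, unless something else is named. As for the choice between the two paths, the blind forecast that the one-seven hydrogen shift to EZ-alkenes path would have the lower barrier holds: the barrier in electronic energy above the reactant at its lowest located minimum at ωB97M-V/def2-TZVP//B3LYP-D3(BJ)/def2-SVP in the gas phase on the one-seven hydrogen shift to EZ-alkenes path, 25.2 kcal/mol, is lower than that on the one-five hydrogen shift to Z-alkene path, 39.7 kcal/mol. The blind forecast of 9.0 kcal/mol for the gap by which the one-seven hydrogen shift to EZ-alkenes path would lie below the other, both barriers taken in electronic energy above the reactant at its lowest located minimum at ωB97M-V/def2-TZVP//B3LYP-D3(BJ)/def2-SVP in the gas phase, came out 5.5 kcal/mol too small.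

Now follow each path to its transition state. By bond order is meant the Wiberg bond order in the IAO basis, by charge the IAO charge, at B3LYP-D3(BJ)/def2-SVP. How far has each path come at that point? The transition state is central in both paths. H7-C7 and H7-C2 are about equally far along at the transition state of the one-seven hydrogen shift to EZ-alkenes path. The optimised one-five transition state is s-trans, with the oxygen of the carbonyl group on C10 on the side of its bond to C10 away from the double bond C8-C10.

Where does all this leave the fork? The one-seven hydrogen shift to EZ-alkenes path is favoured over the one-five hydrogen shift to Z-alkene path, of the paths computed. In numbers, the barrier in electronic energy above the reactant at its lowest located minimum at ωB97M-V/def2-TZVP//B3LYP-D3(BJ)/def2-SVP in the gas phase of the one-seven hydrogen shift to EZ-alkenes path lies 14.5 kcal/mol below that of the one-five hydrogen shift to Z-alkene path.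

Do the two saddle points part ways in the motion of H7 itself? The two paths are about the same in the mean share of their change in bond order that the two forming and breaking bonds have made, the charge on H7, the charge on C7 and the synchronicity, all at the transition state. What about the carbon that receives H7? There the calculation places a charge of -0.13 e on C10 at the transition state of the one-five hydrogen shift to Z-alkene path, beside a charge of -0.33 e on C2 at the transition state of the one-seven hydrogen shift to EZ-alkenes path.

Next, the end points of each path. How do the two products stand against the shared reactant? The reaction energy in electronic energy between the reactant and the product, each at its lowest located minimum at ωB97M-V/def2-TZVP//B3LYP-D3(BJ)/def2-SVP in the gas phase on the one-five hydrogen shift to Z-alkene path, 4.3 kcal/mol, is higher than that on the one-seven hydrogen shift to EZ-alkenes path, -2.6 kcal/mol.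

And the energies from the geometry optimisation itself? The barrier in electronic energy above the reactant at its lowest located minimum at B3LYP-D3(BJ)/def2-SVP in the gas phase on the one-five hydrogen shift to Z-alkene path, 38.0 kcal/mol, is higher than that on the one-seven hydrogen shift to EZ-alkenes path, 19.2 kcal/mol.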